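We start with what the forecaster could see and what it could not. It could see the two structures, the bonds that change, the level and the medium. It could see no number from the calculation: no energy, no distance, no bond order. So let us put the step on the board as it saw it.

`C[C:5](=O)[C@@:1]1(C)[CH:6]=[CH:8][C:9]([N+](=O)[O-])=[CH:4]1>>C[C:5](=O)[C@H:4]1[C:1](C)=[CH:6][CH:8]=[C:9]1[N+](=O)[O-]`

Read the left-hand structure with us. It holds a five-membered carbon ring: C1, C6, C8, C9 and C4. C1 is the quaternary ring carbon, and it carries a methyl group and an acetyl group, whose carbonyl carbon is C5. C6 and C8 share a double bond. C9 bears the nitro group and shares a double bond with C4. On the right-hand side the acetyl group stands on C4, which still carries a hydrogen, and C1 keeps its methyl group. So the drawing asks for one new bond, C5-C4, and the loss of one old bond, C5-C1. Within the ring, C1-C6 and C9-C8 rise to double bonds, while C4-C9 and C8-C6 drop to single bonds.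

The step drawn here, read from left to right, is a [1,5]-sigmatropic shift of an acyl group around a cyclopentadiene ring.

The forecaster pictured C5 bridging C1 and C4, partly bonded to both. It reasoned that an acyl group should migrate easily, since its carbonyl pi system could interact with the ring pi system in that bridged geometry. The forecaster argued that the nitro group on C9 should lower the barrier further by stabilising the negative charge expected to build in the ring. The forecaster inferred a barrier from these two arguments. The forecaster expected the product to lie below the reactant, and it reasoned that this should pull the transition state toward the reactant side. The breaking C5-C1 bond should then be the shorter of the two partial bonds. Both partial bonds should still be substantially developed, so the transition state as a whole should be central.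

We turn now to the calculation, and to the height of the climb. What follows is electronic energy at ωB97M-V/def2-TZVP on geometries from B3LYP-D3(BJ)/def2-SVP in the gas phase, with each barrier counted from the reactant at its lowest located minimum, wherever nothing else is named. Let us take that height method by method, on one set of geometries. With the saddle point and the minima on both sides kept as optimised at B3LYP-D3(BJ)/def2-SVP, the barrier in electronic energy above the reactant at its lowest located minimum in the gas phase comes to 16.2 kcal/mol at B3LYP-D3(BJ)/def2-SVP, 16.3 kcal/mol at B3LYP-D3(BJ)/6-31G(d), 16.1 kcal/mol at B3LYP-D3(BJ)/def2-TZVP, 15.2 kcal/mol at PBE0-D3(BJ)/def2-SVP and 19.0 kcal/mol at ωB97M-V/def2-TZVP. The blind forecast of 22.0 kcal/mol for the barrier in electronic energy above the reactant at its lowest located minimum at ωB97M-V/def2-TZVP//B3LYP-D3(BJ)/def2-SVP in the gas phase was 3.0 kcal/mol too high.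

What does a surrounding medium do to the climb? The barrier, counted from the reactant at its lowest located minimum, moves by 0.0 kcal/mol on the way from the gas phase into the SMD (solvation model based on density) continuum model of acetonitrile, at B3LYP-D3(BJ)/def2-SVP, in electronic energy: the two values count as about the same. We put the same question to a second medium. The barrier, counted from the reactant at its lowest located minimum, moves by 0.0 kcal/mol on the way from the gas phase into the SMD (solvation model based on density) continuum model of toluene, at B3LYP-D3(BJ)/def2-SVP, in electronic energy: the two values count as about the same.

From the climb we go to the two ends of the step, where the calculation places a -5.2 kcal/mol reaction energy in electronic energy between the reactant and the product, each at its lowest located minimum at ωB97M-V/def2-TZVP//B3LYP-D3(BJ)/def2-SVP in the gas phase.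

Now the geometry around C5, the one carbon that both changing bonds share. We take the bond that has to break, where the optimised structures have a C5-C1 distance of 1.57 Å at the reactant end of the path and a C5-C1 distance of 1.97 Å at the transition state. The forecast of 2.05 Å for C5-C1 was 0.08 Å too long, which counts as a hit. The forming bond comes in with a C5-C4 distance of 1.99 Å. The forecast of 2.25 Å for C5-C4 was 0.26 Å too long. The new bond settles at a C5-C4 distance of 1.56 Å at the product end of the path.

Now the bonding itself, and one convention for it: charges are IAO charges and bond orders are Wiberg bond orders in the IAO basis, at B3LYP-D3(BJ)/def2-SVP. At C5 we meet C5-C4 with a bond order of 0.36 at the transition state and C5-C1 with a bond order of 0.40. In the ring we find C1-C6 with a bond order of 1.27 and C9-C8 with a bond order of 1.32. The remaining two ring bonds on our list are C4-C9 with a bond order of 1.33 and C8-C6 with a bond order of 1.50.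

We can also put the two bonds at C5 on a common scale of progress. C5-C1 has covered 56% of the way to its product bond order, and C5-C4 has covered 38% of the way to its product bond order. The two forming and breaking bonds have made 47% of their change in bond order on average. That leaves the position of the saddle point on the path: the blind forecast that the transition state would be central holds: the saddle point is central.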